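`C[N+:5](=[CH2:9])[C-:8](C1CC1)[CH:1]=[C:7](C)[CH3:6]`

H6-C9 has to be made and H6-C6 has to be broken in `C[N+:5](=[CH2:9])[C-:8](C1CC1)[CH:1]=[C:7](C)[CH3:6]>>C[N:5]([CH3:9])/[C:8](C1CC1)=[CH:1]\[C:7](C)=[CH2:6]`. The step drawn here, read from left to right, is a [1,6] shift of hydrogen from a methyl group, cis to the dipole on the far carbon of the vinyl group, to the methylene end of a vinyl azomethine ylide, giving an N-methyl-1-aminodiene. In the reactant `[CH2:9]=[N+:5](C)[C-:8]([CH:1]=[C:7](C)[CH3:6])C1CC1`, N5 carries a formal positive charge, a methyl group and a double bond to the methylene carbon C9, and a single bond joins it to C8, which carries the formal negative charge. C8 also bears a cyclopropyl ring and the vinyl carbon C1, which has one hydrogen and a double bond to C7. C7 holds two methyl groups, and the carbon of one of them, C6, carries H6 and two further hydrogens. The product is `[CH2:6]=[C:7](C)/[CH:1]=[C:8](/C1CC1)[N:5](C)[CH3:9]`. In it, C9 is a methyl group on a neutral N5, which now bears two methyl groups, and C6 is a methylene end. N5-C9 drops to a single bond, C1-C8 rises to a double bond, C7-C1 drops to a single bond, and C6-C7 rises to a double bond. The class here is one where one molecule passes through the saddle point; the barriers stand above the reactant at its lowest located minimum, and B3LYP-D3(BJ)/def2-SVP, gas phase, supplied energies, geometries and harmonic frequencies. No vibration is ever at rest; what all of them keep at absolute zero is the zero-point energy, and its change enters the barrier. This step's correction, -2.0 kcal/mol, is the barrier with zero-point energy, 3.5 kcal/mol, less the electronic barrier, 5.5 kcal/mol. -1.6 kcal/mol is the median correction over 127 of the class's steps, and -2.1 kcal/mol to -1.2 kcal/mol holds four in five of them; the step told here lies inside that range. The electronic barrier of a further step, lowered by 1.6 kcal/mol, estimates the barrier with zero-point energy; the margin, 0.5 kcal/mol, was enough for at least four in five counted steps. Tried on this step: 5.5 kcal/mol with 1.6 kcal/mol taken off comes to 3.9 kcal/mol; the calculation gives 3.5 kcal/mol: 0.4 kcal/mol off, inside the margin.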